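`CC1(C)C[C@H:1]2[N:7]=[N:3][C@@H:5]1[CH:9]=[N:2]2>>CC1(C)C[CH:1]=[N:2][CH:9]=[CH:5]1.[N:3]#[N:7]`

`CO[C@@]1(C)C[C@H:1]2[N:7]=[N:3][C@@H:5]1[CH:9]=[N:2]2>>CO[C@@]1(C)C[CH:1]=[N:2][CH:9]=[CH:5]1.[N:3]#[N:7]`

The two reactions shown share their class: either one, taken from left to right as drawn, is a retro-Diels-Alder loss of dinitrogen from the bridged adduct of an azine and an alkene or allene.

Both reactions start from the same bridged cage, and the same bonds change in both. On the left-hand side, C1 and C5 are the bridgeheads. Three bridges run between them: N7 and N3, double-bonded to each other; N2 and C9, also double-bonded; and a methylene joined to a quaternary carbon. The methylene is on C1, the quaternary carbon on C5. The right-hand side holds dinitrogen, made of N3 and N7, and a second molecule. That second molecule is one six-membered ring with a single nitrogen in it. Gone are C5-N3 and N7-C1. N3-N7 rises to a triple bond. C5-C9 rises to a double bond, C1-N2 rises to a double bond, and N2-C9 drops to a single bond. The methyl member carries two methyl groups on the quaternary carbon; in the methoxy member a methoxy group replaces one of them. On the left-hand side that carbon is bonded to C5, which puts the changed group next to an atom whose bonds change, with C1 further off, across the methylene. On the right-hand side the group sits on the same ring carbon, next to C5, now a doubly bonded carbon.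

Reactants and products keep the structures optimised at B3LYP-D3(BJ)/def2-SVP, where their harmonic frequencies are computed as well; the reaction energies compared come from the single level B3LYP-D3(BJ)/def2-SVP, for the gas phase; either member's reaction energy is a difference between the separate, relaxed molecules of the two sides: right-hand side less left-hand side; reaction energies are ranked with their signs, the more negative being the lower, and not ranked at 1.0 kcal/mol or less apart; zero-point correction means adding, for each molecule, the energy that its harmonic vibrations keep at absolute zero.

In electronic energy, -30.6 kcal/mol is computed as the reaction energy of the methyl member, -32.1 kcal/mol as that of the methoxy member; the difference comes to 1.5 kcal/mol, and the lower value belongs to the methoxy member.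

The methyl member has a reaction energy of -35.1 kcal/mol in the zero-point-corrected energy, the methoxy member one of -36.4 kcal/mol; the two differ by 1.3 kcal/mol, with the methoxy member the lower.

On paper, the methoxy member's reaction forwards and the methyl member's backwards add up to an exchange, whose energy is the methoxy member's reaction energy less the methyl member's.

On going from electronic energy to the zero-point-corrected energy the reaction energy of the methyl member shifts by -4.5 kcal/mol, the one of the methoxy member by -4.3 kcal/mol; with its sign, the difference is -1.5 kcal/mol before and -1.3 kcal/mol after the change, 0.2 kcal/mol apart.

For 416 counted pairs from 385 reactions of the class, one reaction energy shifts by 4.1 kcal/mol and a pair's difference by 0.1 kcal/mol (median sizes); in eight pairs out of ten the difference changes by 0.2 kcal/mol at most; ranking is possible in electronic energy for 191 pairs: in the zero-point-corrected energy the ranking comes out the same in 183, opposite in none, too close to call in 8; this pair is one of the pairs counted for the class.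

In the case of one more pair from this class, the difference in electronic energy serves as the estimate in the zero-point-corrected energy, to within 0.2 kcal/mol eight times out of ten; the ranking is kept in 183 of 191 ranked pairs; a difference changes by 0.1 kcal/mol in the median, a reaction energy on its own shifts by 4.1 kcal/mol: at least twice as much; what is measured is the change of the kind of energy, not the error of the harmonic treatment.

This pair's own difference changes by 0.2 kcal/mol between the two settings, within the rule's 0.2 kcal/mol; the ranking is the same both times: the methoxy member lies lower in electronic energy and in the zero-point-corrected energy.

How often such an estimate holds was counted on some computed cases of the class; for further cases it may hold less often.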